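The bonds that have to change are read off the reaction as drawn, `C[Si](C)(C)Oc1ccc(-[c:9]2[n:6][s:2][c:3](=O)[o:4]2)cc1>>C[Si](C)(C)Oc1ccc([C:9]#[N+:6][S-:2])cc1.O=[C:3]=[O:4]`: C9-O4 and S2-C3 break, C9-N6 rises to a triple bond and C3-O4 rises to a double bond. No bond forms between atoms that are apart in the reactant.

The reactant `C[Si](C)(C)Oc1ccc(-[c:9]2[n:6][s:2][c:3](=O)[o:4]2)cc1` carries a five-membered ring with one nitrogen, one sulfur, one oxygen and two carbons. From C9 the ring runs to N6, then to S2, then to C3, then to O4, and back to C9. C3 bears a carbonyl oxygen outside the ring and stands between S2 and O4. C9 bears an aryl ring, and the opposite position of that aryl ring carries the oxygen of the trimethylsilyl ether. The aryl ring, the ether oxygen, the silicon and its three methyl groups appear unchanged on both sides of the arrow.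

Cutting C9-O4 and S2-C3 splits the ring into two fragments. One contains C3, O4 and the carbonyl oxygen: a carbon with two oxygens and nothing else, which is carbon dioxide, `O=C=O`. The other contains C9, N6 and S2 as a chain on the aryl group. This is the nitrile sulfide `C[Si](C)(C)Oc1ccc([C:9]#[N+:6][S-:2])cc1`, drawn with a positive formal charge on N6 and a negative formal charge on S2. The nitrogen-sulfur bond stays in place through the step. S2 ends with N6 as its one neighbour, and C9 ends with N6 and the aryl carbon as its two. Both cuts belong to the same step, so one saddle point stands between the reactant and the two products.

What does it take to reach that saddle point?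

No structure was relaxed in a solvent: each number there rests on single points at the gas-phase geometries and is set against the gas phase; energies are electronic, at B3LYP-D3(BJ)/def2-SVP, the barrier counted from the minimum at the reactant end of the path; 0.5 kcal/mol or less counts as about the same. The calculation gives this step a barrier of 33.0 kcal/mol in the gas phase. The conductor-like model lowers the barrier by 1.6 kcal/mol in acetonitrile and lowers it by 0.9 kcal/mol in toluene. SMD lowers the barrier by 1.9 kcal/mol in acetonitrile and lowers it by 1.2 kcal/mol in toluene. For each solvent the two continuum models, the conductor-like one and SMD, give barriers within 0.5 kcal/mol of each other. The charges are IAO charges. The labelled atoms are the ring atoms C9, N6, S2, C3 and O4 of `C[Si](C)(C)Oc1ccc(-[c:9]2[n:6][s:2][c:3](=O)[o:4]2)cc1`; at them C9-O4 and S2-C3 break, C9-N6 rises to a triple bond and C3-O4 rises to a double bond. The labelled atoms bear 0.18 e less charge, whatever its sign, at the transition state than at the reactant end of the path. Of every 100 steps computed alike whose labelled atoms bear over 0.10 e less charge, signs aside, at the transition state, acetonitrile in the conductor-like model lowers the barrier in 31, leaves it about the same in 36 and raises it in 33: this step is one of the 31 with the lower barrier; in SMD acetonitrile lowers this step's barrier. B3LYP-D3(BJ)/def2-SVP puts this step's gas-phase barrier too low: on the same geometries ωB97M-V/def2-TZVP gives 40.3 kcal/mol.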